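`C[CH2:4][C:2](=O)[CH:3]=[C:5]=N`

What has to be made and broken among C2, C4 and C5 in `C[CH2:4][C:2](=O)[CH:3]=[C:5]=N>>[H]/N=[C:5](\[CH:3]=[C:2]=O)[CH2:4]C`? The bonds that change in this step: a carbon-carbon bond forms, a carbon-carbon bond breaks, a carbon-carbon single bond becomes a double bond and a carbon-carbon double bond becomes a single bond; the members of its class, steps that start from one molecule, drawn from two public data sets and recomputed here, share this pattern. Of a structure only the changing bonds, and which of them have an atom in common, decide on membership; 10 non-hydrogen atoms is the largest member's size.

What is the starting molecule? It is an open chain with a ketone at its centre. C2 carries the oxygen as a carbonyl group and stands between two carbons: C4, the methylene end of an ethyl group, and C3. C3 bears one hydrogen and is doubly bonded to C5. C5 is in turn doubly bonded to a nitrogen that bears one hydrogen. That end of the chain is a ketenimine.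

Which atom changes its partner? C4 does. C4-C2 breaks and C4-C5 forms, and the ethyl group stands on C5 in the product. Between the old and the new site lies C3: C2-C3 rises to a double bond, and C3-C5 drops to a single bond.

What is new in the product? One end of the chain is now a ketene, with C2 bearing the oxygen and C3 by two double bonds. C5 is now an imine carbon, bearing the ethyl group, C3 and the nitrogen.

What do the reacting atoms form at the saddle point? There C2, C3, C4 and C5 form a ring of four atoms.

The two barriers told here count from the minimum at the reactant end of the path; in this class one molecule passes through the saddle point; all at B3LYP-D3(BJ)/def2-SVP in the gas phase, the geometries and harmonic frequencies too. At absolute zero the vibrations still hold energy, the zero-point energy; its change up to the saddle point corrects the electronic barrier. In electronic energy the barrier is 61.1 kcal/mol, with zero-point energy 58.9 kcal/mol: this step's correction comes to -2.2 kcal/mol. 812 of this class's steps give a median correction of -2.6 kcal/mol; their middle four fifths span -3.5 kcal/mol to -1.4 kcal/mol; the step told here lies inside that range. With only the electronic barrier of a further step in hand: take off 2.6 kcal/mol, keep 1.2 kcal/mol as margin; at least four of five counted steps lay inside. Checked on this step itself: 58.5 kcal/mol from the rule, 58.9 kcal/mol from the calculation, a distance of 0.4 kcal/mol, inside the margin.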